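`FC(F)(F)[C:5]([CH:4]=[CH2:7])=[O:2].C1C[CH:1]=[CH:3]O1`

Let us start at the board with the ring of six reacting atoms: C7, C4, C5 and O2 from the enone, C3 and C1 from the cyclic enol ether. The enone is `FC(F)(F)[C:5]([CH:4]=[CH2:7])=[O:2]`. It carries a trifluoromethyl group on C5, the carbonyl oxygen is O2, and the vinyl end is C7. The other partner is `C1C[CH:1]=[CH:3]O1`, a five-membered ring in which C3 is bonded to the ring oxygen and C1 to a methylene group. The product we draw is `FC(F)(F)[C:5]1=[CH:4][CH2:7][C@H:1]2CCO[C@H:3]2[O:2]1`, two rings sharing the C1-C3 edge, and the shape at the saddle point is endo.

We read the bond changes off the drawings. C7-C1 forms. O2-C3 forms. Inside the enone, C7-C4 drops to a single bond, C4-C5 rises to a double bond, and C5-O2 drops to a single bond. In the enol ether, C1-C3 drops to a single bond. That closes the circuit of six.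

Now our questions. How high is the climb? Where on the way does the top lie? And do the carbon-carbon bond and the carbon-oxygen bond close together, or one after the other?

Two conventions go in the corner of the board. For the bookkeeping of bonds, by bond order is meant the Wiberg bond order in the IAO basis. For the energies, unless something else is named, an energy here is an electronic energy at B3LYP-D3(BJ)/def2-SVP in the gas phase, and a barrier is counted from the complex of the two partners.

We walk from the reactant end. The thing to look at is the pair of gaps across the ring, one between C7 and C1, one between O2 and C3. In the calculation, 3% into the stretch of the path in which the bonds change, the electronic energy at B3LYP-D3(BJ)/def2-SVP in the gas phase stands at 7.1 kcal/mol above the complex of the two partners; C7-C1 is 2.56 Å long (bond order 0.10), O2-C3 is 2.71 Å long (0.03).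

Next we ask for the top. On its location, the transition state comes at 35% of the stretch of the path in which the bonds change. In terms of bond change, judged by how far the bond changes have come, the transition state is early. For its height the path itself has a barrier in electronic energy above the complex of the two partners at B3LYP-D3(BJ)/def2-SVP in the gas phase that comes to 13.9 kcal/mol. Beside it we write the single-point value on the same geometry, a barrier in electronic energy above the complex of the two partners at ωB97M-V/def2-TZVP//B3LYP-D3(BJ)/def2-SVP in the gas phase that comes to 18.7 kcal/mol.

Beyond the top we keep our eyes on the same two gaps, and we ask what is left to do on the oxygen side of the ring. On the product side of the walk, 76% into the stretch of the path in which the bonds change, the electronic energy at B3LYP-D3(BJ)/def2-SVP in the gas phase stands at 4.1 kcal/mol below the complex of the two partners; C7-C1 is 1.57 Å long (bond order 0.94), O2-C3 is 1.97 Å long (0.51).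

That leaves the question of sequence. We want a marker for each of the two new bonds. For the carbon-carbon bond, C7-C1 is half changed at 36% of the stretch of the path in which the bonds change. For the carbon-oxygen bond, O2-C3 is half changed at 69% of that stretch. Is there a stop on the way? The computed profile says that the path runs in one stage. And for the sequence itself we write under the drawing that along the path O2-C3 lags behind C7-C1.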